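I need the bonds that have to be made and broken, so I write the step down: `N#CC[C:2]1=[CH:3][CH:6]=[CH:1][C@H:5]1[SiH3:4]>>N#CC[C@:2]1([SiH3:4])[CH:3]=[CH:6][CH:1]=[CH:5]1`. Si4-C2 forms. Si4-C5 breaks.

Now I read the ring. It has five carbons. C5 carries the silyl group and a hydrogen. C2 carries the cyanomethyl group, and C2 is bonded directly to C5. So the silyl group has to pass to the neighbouring ring atom. The double bonds have to shift as well. C5-C1 rises to a double bond. C3-C6 rises to a double bond. C2-C3 drops to a single bond. C6-C1 drops to a single bond. I count again: the ring has two double bonds on each side, and C2 ends up holding both the silyl group and the cyanomethyl group.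

As drawn, from left to right, this step is a [1,5]-sigmatropic shift of a silyl group around a cyclopentadiene ring.

That settles the structures, so I turn to the geometry. The saddle point and the minima on both sides were optimised at B3LYP-D3(BJ)/def2-SVP. Every other level is a single point on those geometries. Two questions are open. How high is the saddle point? How far does that number differ from level to level?

I fix the convention now: unless something else is named, an energy here is an electronic energy at B3LYP-D3(BJ)/def2-SVP in the gas phase, and a barrier is counted from the reactant at its lowest located minimum. I begin at the geometry's own level, where the calculation finds a barrier of 15.4 kcal/mol in electronic energy above the reactant at its lowest located minimum at B3LYP-D3(BJ)/def2-SVP in the gas phase. The same functional on the second basis set gives a barrier of 15.4 kcal/mol in electronic energy above the reactant at its lowest located minimum at B3LYP-D3(BJ)/def2-TZVP//B3LYP-D3(BJ)/def2-SVP in the gas phase. I take the next functional, on the first basis set, and get a barrier of 12.9 kcal/mol in electronic energy above the reactant at its lowest located minimum at PBE0-D3(BJ)/def2-SVP//B3LYP-D3(BJ)/def2-SVP in the gas phase. That functional on the second basis set comes to a barrier of 12.6 kcal/mol in electronic energy above the reactant at its lowest located minimum at PBE0-D3(BJ)/def2-TZVP//B3LYP-D3(BJ)/def2-SVP in the gas phase. The third functional, on the second basis set, has a barrier of 13.8 kcal/mol in electronic energy above the reactant at its lowest located minimum at ωB97M-V/def2-TZVP//B3LYP-D3(BJ)/def2-SVP in the gas phase. The fourth, on the first basis set, ends the series with a barrier of 15.5 kcal/mol in electronic energy above the reactant at its lowest located minimum at ωB97X-D/def2-SVP//B3LYP-D3(BJ)/def2-SVP in the gas phase.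

One more question: what separates the two sides? I keep the same order. The geometry's own level has a 3.5 kcal/mol reaction energy in electronic energy between the separate, relaxed molecules of the two sides at B3LYP-D3(BJ)/def2-SVP in the gas phase. Its second basis set has a 3.5 kcal/mol reaction energy in electronic energy between the separate, relaxed molecules of the two sides at B3LYP-D3(BJ)/def2-TZVP//B3LYP-D3(BJ)/def2-SVP in the gas phase. The next functional starts with a 3.6 kcal/mol reaction energy in electronic energy between the separate, relaxed molecules of the two sides at PBE0-D3(BJ)/def2-SVP//B3LYP-D3(BJ)/def2-SVP in the gas phase. On its second basis set I find a 3.7 kcal/mol reaction energy in electronic energy between the separate, relaxed molecules of the two sides at PBE0-D3(BJ)/def2-TZVP//B3LYP-D3(BJ)/def2-SVP in the gas phase. The third functional has a 3.1 kcal/mol reaction energy in electronic energy between the separate, relaxed molecules of the two sides at ωB97M-V/def2-TZVP//B3LYP-D3(BJ)/def2-SVP in the gas phase. The fourth has a 3.7 kcal/mol reaction energy in electronic energy between the separate, relaxed molecules of the two sides at ωB97X-D/def2-SVP//B3LYP-D3(BJ)/def2-SVP in the gas phase.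

Now the shifts, one level at a time, in the order I used for the barriers. I start with the basis set on the geometry's own functional: set against B3LYP-D3(BJ)/def2-SVP, B3LYP-D3(BJ)/def2-TZVP//B3LYP-D3(BJ)/def2-SVP moves the barrier, counted from the reactant at its lowest located minimum, by 0.0 kcal/mol, which counts as about the same, both in electronic energy in the gas phase. I go on to the next functional, on the first basis set: set against B3LYP-D3(BJ)/def2-SVP, PBE0-D3(BJ)/def2-SVP//B3LYP-D3(BJ)/def2-SVP lowers the barrier, counted from the reactant at its lowest located minimum, by 2.5 kcal/mol, both in electronic energy in the gas phase. On its second basis set, set against B3LYP-D3(BJ)/def2-SVP, PBE0-D3(BJ)/def2-TZVP//B3LYP-D3(BJ)/def2-SVP lowers the barrier, counted from the reactant at its lowest located minimum, by 2.7 kcal/mol, both in electronic energy in the gas phase. For the third functional, set against B3LYP-D3(BJ)/def2-SVP, ωB97M-V/def2-TZVP//B3LYP-D3(BJ)/def2-SVP lowers the barrier, counted from the reactant at its lowest located minimum, by 1.5 kcal/mol, both in electronic energy in the gas phase. For the fourth, set against B3LYP-D3(BJ)/def2-SVP, ωB97X-D/def2-SVP//B3LYP-D3(BJ)/def2-SVP moves the barrier, counted from the reactant at its lowest located minimum, by 0.1 kcal/mol, which counts as about the same, both in electronic energy in the gas phase.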